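`C1CC1[C:7]([CH:1]=[CH2:3])=[CH2:5].C[N:9]=[O:2]>>C[N:9]1[CH2:5][C:7](C2CC2)=[CH:1][CH2:3][O:2]1`

`C[C:7]([CH:1]=[CH2:3])=[CH2:5].C[N:9]=[O:2]>>C[C:7]1=[CH:1][CH2:3][O:2][N:9](C)[CH2:5]1`

Read from left to right, both reactions drawn here are of one class: each is a hetero-Diels-Alder reaction of a diene with a heterodienophile.

The cyclopropyl member carries a three-membered carbon ring on C7, and the methyl member carries a methyl group on that same atom; this is the single change between the two structures. In each member the hydrocarbon is a diene, with double bonds at C5-C7 and C1-C3, joined through the single bond C7-C1. The partner in both is nitrosomethane, whose nitrogen N9 carries a methyl group and is double-bonded to the oxygen O2. Two bonds form, the same in both members: C5-N9 and C3-O2. No link between two atoms breaks outright. C5-C7, C1-C3 and N9-O2 each drop to a single bond, and C7-C1 rises to a double bond. The changed group sits on C7, an inner carbon of the diene that takes on no new partner. C7 stands next to C5, which gains the bond to N9, and two bonds away from C3, which gains the bond to O2. Each product is a ring of six atoms, N9, C5, C7, C1, C3 and O2, with the changed group on C7 and the methyl group on N9.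

The zero of both barriers is the separated molecules; both kinds of energy rest on the geometries computed at B3LYP-D3(BJ)/def2-SVP, and the harmonic frequencies are computed there too; all barriers here come from one level, B3LYP-D3(BJ)/def2-SVP, in the gas phase; at 1.0 kcal/mol or less a gap counts as too close to call; the free energies are for 298.15 K, each molecule taken as an ideal gas at 1 atm; at the saddle point the two molecules move as one: of two molecules' translation and rotation only one molecule's is left, and the free energy counts that loss where the electronic energy does not.

In electronic energy the barrier is 10.2 kcal/mol for the cyclopropyl member and 11.8 kcal/mol for the methyl member, a gap of 1.6 kcal/mol with the cyclopropyl member as the lower.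

For the cyclopropyl member the barrier in free energy is 24.8 kcal/mol, for the methyl member it is 26.0 kcal/mol: the cyclopropyl member has the lower barrier, by 1.2 kcal/mol.

The cyclopropyl member's barrier moves by +14.6 kcal/mol from electronic energy to free energy, the methyl member's by +14.2 kcal/mol; with its sign, as the methyl member's barrier less the cyclopropyl member's, the gap reads +1.6 kcal/mol and then +1.2 kcal/mol: a move of 0.4 kcal/mol.

For the 509 pairs counted in this class, which 516 reactions make up, by size, the median move is 15.2 kcal/mol for a barrier and 0.4 kcal/mol for a gap, and eight gaps of ten move by 0.7 kcal/mol or less; the order that is called in electronic energy, in 357 pairs, stands in free energy in 325, is turned round in none and is too close to call in 32; this pair is among those counted.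

If a further pair of this class is in question, the gap in free energy is estimated as the gap in electronic energy, plus or minus 0.7 kcal/mol in eight cases of ten; the barriers themselves move at least twice as far: 15.2 kcal/mol in the median against 0.4 kcal/mol; the 0.7 kcal/mol comes from the spread of the gaps' moves and says nothing of the error of the harmonic treatment.

For this pair the gap's move is 0.4 kcal/mol: within the 0.7 kcal/mol that covers eight cases of ten; the cyclopropyl member has the lower barrier in electronic energy and in free energy alike: the order holds.

How often such an estimate holds was counted on some computed cases of the class; for further cases it may hold less often.

Each member's transition state is the exo one; the endo paths are not compared here. Outside that comparison, on the same geometries, the more reliable ωB97M-V/def2-TZVP gives electronic barriers of 20.8 kcal/mol for the cyclopropyl member and 22.2 kcal/mol for the methyl member.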